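Start with what sits on and next to the reacting atoms in the reaction as drawn: `C[C:6]#[N+:1][CH2-:5].NC(=O)[CH:9]=[CH2:3]>>C[C:6]1=[N:1][CH2:5][CH2:3][C@@H:9]1C(N)=O`. C6 carries a methyl group, C9 carries an amide group and one hydrogen, and C5 and C3 are each a methylene end with two hydrogens. The step drawn here, read from left to right, is a 1,3-dipolar cycloaddition of a nitrile ylide to an alkene.

What is the first molecule, then? In `C[C:6]#[N+:1][CH2-:5]` you read a chain of three atoms, C6, N1 and C5. C6 is triple-bonded to N1, N1 bears a formal positive charge, and C5 bears a formal negative charge. The methyl group is the one carbon substituent on that chain.

And the second molecule? `NC(=O)[CH:9]=[CH2:3]` is the alkene, with C9 and C3 joined by a double bond. The amide group, a carbonyl carbon with its oxygen and an amino group, is bonded directly to C9.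

Which bonds change? Two bonds form, each joining one molecule to the other. C6-C9 forms between the methyl-bearing end of the ylide and the amide-bearing carbon of the alkene. C5-C3 forms between the two methylene ends. C9-C3 drops to a single bond.

What do you get? The product is `C[C:6]1=[N:1][CH2:5][CH2:3][C@@H:9]1C(N)=O`, and what is new in it is a five-membered ring of C6, N1, C5, C3 and C9. The formal charges are gone, C6 and N1 now share a double bond inside the ring, and C9 is a stereocentre as drawn.

Geometries from B3LYP-D3(BJ)/def2-SVP; on them electronic energies in the gas phase, barriers from the complex of the two partners. From the separated molecules this step's barrier at B3LYP-D3(BJ)/def2-SVP reads -2.5 kcal/mol: the minus sign means that the saddle point lies below them; they first bind to a complex 5.5 kcal/mol below them, and from that complex the barriers here are counted. One caution: in a basis of this size each partner borrows the other's basis functions once the two are close, which lowers the complex and the transition state by a few kcal/mol against the separated molecules (basis-set superposition). This step's barrier is 3.0 kcal/mol at B3LYP-D3(BJ)/def2-SVP and 3.5 kcal/mol at ωB97M-V/def2-TZVP: it moves by +0.5 kcal/mol. Over 193 steps of the class, computed alike, that change has a median of +1.3 kcal/mol; its middle eight tenths run from +0.5 kcal/mol to +1.9 kcal/mol: this step lies at the lower edge of that span. A next step of this class computed alike: its barrier at B3LYP-D3(BJ)/def2-SVP plus the class's median, give or take 0.8 kcal/mol, is what to expect at ωB97M-V/def2-TZVP: it held in eight of ten or more of these steps. For this step the sum is 4.3 kcal/mol and the barrier at ωB97M-V/def2-TZVP 3.5 kcal/mol: 0.8 kcal/mol apart, within the allowance; without the median added the miss is 0.5 kcal/mol; this step is one of the 193 steps counted.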